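`c1ccc([C:5]#[N+:7][CH2-:9])cc1.C[N:4]=[CH2:1]`

Which bonds have to be made and broken among the labelled atoms C1, N4, C5, N7 and C9 in `c1ccc([C:5]#[N+:7][CH2-:9])cc1.C[N:4]=[CH2:1]>>C[N:4]1[CH2:9][N:7]=[C:5](c2ccccc2)[CH2:1]1`?

As drawn, from left to right, this step is a 1,3-dipolar cycloaddition of a nitrile ylide to an imine.

Two bonds form, C5-C1 and C9-N4, and no bond breaks. C1-N4 drops to a single bond.

What does each molecule bring to these bonds? The first molecule offers a three-atom chain of C5, N7 and C9. C5 carries a phenyl ring and is triply bonded to N7. N7 bears a formal positive charge, and C9 is a methylene end with a formal negative charge. The second molecule is an imine. Its C1 is a methylene end, double-bonded to N4, and N4 carries a methyl group.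

What is new in the product? It contains a five-membered ring of N4, C9, N7, C5 and C1, closed by the two new bonds. The triple bond of the first molecule has become the ring's one double bond, between the phenyl-bearing carbon and the nitrogen that has no substituent. The methyl-bearing nitrogen now has three single bonds to carbon, and the formal charges are gone.

Measured from the separated molecules, the two barriers share one level, B3LYP-D3(BJ)/def2-SVP, which also gave geometries and harmonic frequencies; each gas counts as ideal, 1 atm, 298.15 K; in this class two molecules meet at the saddle point.

From electronic to Gibbs free energy a barrier adds three changes: zero-point energy, thermal enthalpy, and entropy times minus the temperature.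

In electronic energy the barrier is 2.4 kcal/mol, in free energy 15.7 kcal/mol: this step's correction comes to +13.3 kcal/mol.

Taken alone the entropy term amounts to +12.4 kcal/mol; joining two freely moving molecules into one unit at the saddle point trades translation and rotation for vibration.

30 of this class's steps give a median correction of +13.4 kcal/mol; their middle four fifths span +12.9 kcal/mol to +14.8 kcal/mol; the step told here lies inside that range.

With 13.4 kcal/mol added, the electronic barrier met the barrier in free energy within 1.4 kcal/mol in at least four of five counted steps; the same serves for a further step of the class.

Here: 15.8 kcal/mol by the sum, 15.7 kcal/mol by the calculation: 0.1 kcal/mol apart, inside the margin.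

How often such an estimate holds was counted on some computed cases of the class; for further cases it may hold less often.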